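Bonds made and broken, named by their atom labels: that is where you start, and here is the reaction that holds them: `N[C:1](C[C:4](O)(O)[C:7](N)=O)=[O:9]>>N[C:1]1([O:9][C:7](N)=O)C[C:4]1(O)O`. In this step a carbon-carbon bond forms, a carbon-oxygen bond forms, a carbon-carbon bond breaks and a carbon-oxygen double bond becomes a single bond; the steps of its class, steps that start from one molecule, taken from two public data sets and computed anew, all share this pattern of bonds between the same elements. In the steps of one class the same bonds change and the same ones share an atom; the members have at most 10 non-hydrogen atoms.

What are you looking at on the left? One open chain with an amide group at each end. C1 is the carbonyl carbon of one amide: it carries an amino group, a double bond to O9 and a methylene carbon. That methylene carbon links C1 to C4. C4 carries two hydroxyl groups, and its fourth bond goes to C7. C7 is the carbonyl carbon of the other amide, with its own amino group and its own carbonyl oxygen.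

Which bonds are at stake? C4-C7 breaks, and the chain loses the amide carbon C7. C4-C1 forms, a new bond between the two carbons that the methylene carbon links. C7-O9 forms, a new bond from that amide carbon to the carbonyl oxygen of the amide at C1. C1-O9 drops to a single bond. At the saddle point the reacting atoms C1, C4, C7 and O9 form a ring of four atoms.

What is new in the product? A three-membered carbon ring, made of C1, C4 and the methylene carbon. C1 now bears the amino group and O9. O9 carries C7, the central carbon of a carbamate group. C4 bears its two hydroxyl groups and the new bond to C1.

Both barriers count from the minimum at the reactant end of the path, at B3LYP-D3(BJ)/def2-SVP in the gas phase, with geometries and harmonic frequencies of that level; in this class one molecule passes through the saddle point. No vibration is ever at rest; what all of them keep at absolute zero is the zero-point energy, and its change enters the barrier. This step's barrier goes from 83.7 kcal/mol in electronic energy to 82.2 kcal/mol with zero-point energy: by -1.5 kcal/mol. Among 118 steps of this class the correction runs from -3.8 kcal/mol to -1.5 kcal/mol in four cases of five, with -2.3 kcal/mol as its median; the step told here lies at the upper end of that range. To estimate a further step of this class, take 2.3 kcal/mol off its electronic barrier and expect to be within 1.5 kcal/mol, as for at least four in five counted steps. On this step the rule predicts 81.4 kcal/mol, the calculation finds 82.2 kcal/mol, 0.8 kcal/mol away, inside the margin.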